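How high is the barrier when a manganese complex hands its hydride to an aryl ketone? Take a look at the drawing with me.

`C=C(C)[C@H]1Cc2c(ccc([C:4](C)=[O:2])c2OC(C)=O)O1.[MnH:5]<-1<-2(<-[P:6](C)(C)CC[NH:7]1CC[P:1]2(C)C)(<-[C-]#[O+])<-[C-]#[O+]>>C=C(C)[C@H]1Cc2c(ccc([C@H:4](C)[O-:2])c2OC(C)=O)O1.[Mn+:5]<-1<-2(<-[P:6](C)(C)CC[NH:7]2CC[P:1]1(C)C)(<-[C-]#[O+])<-[C-]#[O+]`

The step is the shift of a hydride from a pincer complex of manganese to a carbonyl group, as far as the ion pair. The two drawn molecules make up a single complex at the start. OrbMol v2 (a neural network potential) produced both geometries and energies.

Start with the metal. At the start Mn5 bears two carbon monoxide ligands and an amine pincer with two dimethylphosphino arms. Each arm reaches the central nitrogen N7 through an ethane bridge, and each arm forms a five-membered chelate ring with Mn5. The hydride H5 sits on the metal as well, and N7 carries its own hydrogen, H7. All three points were treated as singlets.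

Now the partner. The ketone carbon C4 holds O2 and a methyl group, and it sits on a benzene ring. An acetoxy group stands on the neighbouring ring carbon, and a five-membered oxygen ring with an isopropenyl group is fused to the benzene ring. Those outer groups look the same on both sides of the drawing, and our attention can stay on the ketone and the metal. In the drawing C4-H5 forms, and Mn5-H5 breaks. In the end form C4 is a stereocentre drawn with one configuration, O2 bears the negative charge, and the manganese bears the positive one.

The drawing leaves some questions open. How far has H5 travelled at the top? Does H7 already reach toward O2 there? Does the metal let go of H5 at the finish, and do the two ions part?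

Take the three points in turn, beginning with the outset. No bond lengths are given for the start and the end, as too few were checked.

The top holds the main story. At the top C4-H5 reads 1.60 Å. At the top Mn5-H5 reads 1.69 Å. At the top the angle Mn5-H5-C4 comes to 146°. O2-C4 is 1.25 Å at the top. O2···H7 reads 2.05 Å at the top. N7-H7 measures 1.02 Å at the top. The pincer frame reads like this. Mn5-N7 is 2.15 Å at the top. Mn5-P1 measures 2.28 Å at the top. At the top Mn5-P6 comes to 2.24 Å.

The finish answers the last questions. At the end H7 is still on N7 and holds O2, and the two ions lie together as a pair. At the end H5 still bridges to Mn5, although the drawing gives no bond.

Now for the energies. OrbMol v2 approximates ωB97M-V/def2-TZVPD, and a small network taught at this level on like steps corrected the electronic energies. Zero-point energy is missing from the electronic energies, and a hydrogen moves in this step. Barriers are counted from the starting minimum, in gas-phase electronic energy. The climb to the top carries a barrier of 8.9 kcal/mol. The barrier is counted from a single arrangement and conformer of the partners, and a lower one is not ruled out. Counted from the start, the final form is 5.5 kcal/mol higher, and the way from there carries 3.4 kcal/mol for the reverse step. Only this one step of the cycle was computed.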